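`C/[N:9]=[N+:5](\C)[N-:3]C(=O)C(F)(F)F.C[C:4](CC#N)=[CH2:8]>>C[N:9]1[N:5](C)[N:3](C(=O)C(F)(F)F)[C@:4](C)(CC#N)[CH2:8]1`

`CC(=O)[N-:3]/[N+:5](C)=[N:9]/C.C[C:4](CC#N)=[CH2:8]>>CC(=O)[N:3]1[N:5](C)[N:9](C)[CH2:8][C@:4]1(C)CC#N`

The pair shown is made of two reactions of a single class: from left to right as drawn, a 1,3-dipolar cycloaddition of an azimine to an alkene each time.

Both reactions start from one and the same alkene: its C4 carries a methyl group and a cyanomethyl group, and its C8 is the methylene end. Both azimines have the same chain of three nitrogens, N9, N5 and N3, with a methyl group on N9 and another on N5. The left-hand side of each reaction has two separate molecules, the azimine and the alkene. In the azimine, N5 carries a formal plus charge, N3 a formal minus charge, and N9-N5 is drawn as a double bond. The right-hand side of each reaction has one molecule, a saturated ring of five atoms, three nitrogens in a row and two carbons, with no formal charges. Two bonds form, N9-C8 and N3-C4. N9-N5 drops to a single bond, and C8-C4 drops to a single bond. The two reactions differ in the group on N3: a trifluoroacetyl group in the trifluoroacetyl member, an acetyl group in the acetyl member. On both sides of each reaction this group sits directly on N3, one of the atoms of the new bond N3-C4, and is attached through its carbonyl carbon. The atoms that differ, three fluorines in one member and three hydrogens in the other, stand on the neighbouring carbon of the group, which is two bonds from N3.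

The reaction energies compared are electronic ones, from the single level B3LYP-D3(BJ)/def2-SVP; lower means more negative or less positive, and a lower member is named only where the two differ by more than 1.0 kcal/mol; either member's reaction energy is a difference between the separate, relaxed molecules of the two sides: right-hand side less left-hand side; the same structures, those optimised in the gas phase, are used in both media.

In the gas phase, -46.5 kcal/mol is computed as the reaction energy of the trifluoroacetyl member, -44.9 kcal/mol as that of the acetyl member; the difference comes to 1.6 kcal/mol, and the lower value belongs to the trifluoroacetyl member.

In a conductor-like polarizable continuum model of acetonitrile the trifluoroacetyl member shows a reaction energy of -38.7 kcal/mol, the acetyl member one of -38.5 kcal/mol; neither is named as the lower, since 0.2 kcal/mol is too close to call.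

The difference, the acetyl member's reaction energy less the trifluoroacetyl member's, is what a formal exchange would cost or give: the acetyl member's reaction forwards together with the trifluoroacetyl member's backwards.

As the medium changes, the trifluoroacetyl member's reaction energy shifts by +7.8 kcal/mol, the acetyl member's by +6.4 kcal/mol: the difference goes from +1.6 kcal/mol to +0.2 kcal/mol, a change of 1.4 kcal/mol.

For 289 pairs from 214 reactions of the class, 1.0 kcal/mol is the median size of a difference's change, 6.1 kcal/mol that of a reaction energy's shift; in eight pairs out of ten the change is 1.7 kcal/mol or less; ranking is possible in the gas phase for 224 pairs: in the conductor-like model of acetonitrile the ranking comes out the same in 193, opposite in 1, too close to call in 30; this pair is part of that count.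

On a further pair from this class, carry the difference in the gas phase over unchanged; eight times out of ten the difference in the conductor-like model of acetonitrile lies within 1.7 kcal/mol of that; the ranking is kept in 193 of 224 ranked pairs; for a single reaction energy the median shift is 6.1 kcal/mol, two times the difference's 1.0 kcal/mol or more; the counts compare one setting with the other and give no verdict on the continuum model.

In this pair the difference changes by 1.4 kcal/mol, within the rule's 1.7 kcal/mol; the ranking that can be given in the gas phase, with the trifluoroacetyl member lower, is too close to call in the conductor-like model of acetonitrile.

How often such an estimate holds was counted on some computed cases of the class; for further cases it may hold less often.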